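The ring of atoms in which the bonds change is read from the reaction as drawn, `CS/[CH:1]=[CH:5]/[CH:8]=[CH2:3].COC(=O)OC[CH:6]=[O:7]>>COC(=O)OC[C@@H:6]1[C@H:1](SC)[CH:5]=[CH:8][CH2:3][O:7]1`: at the saddle point it holds the six reacting atoms C1, C5, C8, C3, O7 and C6. As drawn, from left to right, this step is a hetero-Diels-Alder reaction of a diene with a heterodienophile. The diene `[CH2:3]=[CH:8]/[CH:5]=[CH:1]/SC` has its two ends at C1, which carries the methylsulfanyl group, and at C3, a methylene end. The heterodienophile `COC(=O)OC[CH:6]=[O:7]` brings the carbonyl group C6-O7, with the methyl carbonate side chain on C6. C1-C6 forms and C3-O7 forms, and these two new bonds close the product `COC(=O)OC[C@H:6]1[O:7][CH2:3][CH:8]=[CH:5][C@H:1]1SC`. C6-O7 drops to a single bond. C1-C5 and C8-C3 each drop to a single bond, and C5-C8 rises to a double bond.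

The saddle point on this path is endo. It and the minima on both sides were optimised at B3LYP-D3(BJ)/def2-SVP in the gas phase, and every other level is a single point on those geometries. How high does the barrier stand at the level of the geometry? What do the other levels give for this same saddle point, and what for the energy of the whole step? How far does each barrier lie from the value at the geometry's own level? Unless the sentence names something else, read every energy as electronic energy at B3LYP-D3(BJ)/def2-SVP in the gas phase and every barrier as measured from the separated molecules.

For this step the calculation gives a barrier of 16.2 kcal/mol in electronic energy above the separated molecules at B3LYP-D3(BJ)/def2-SVP in the gas phase. A first single point on those structures yields a barrier of 16.0 kcal/mol in electronic energy above the separated molecules at B3LYP-D3(BJ)/6-31G(d)//B3LYP-D3(BJ)/def2-SVP in the gas phase. A second single point shows a barrier of 22.0 kcal/mol in electronic energy above the separated molecules at B3LYP-D3(BJ)/def2-TZVP//B3LYP-D3(BJ)/def2-SVP in the gas phase. The third assigns this saddle point a barrier of 19.2 kcal/mol in electronic energy above the separated molecules at PBE0-D3(BJ)/def2-TZVP//B3LYP-D3(BJ)/def2-SVP in the gas phase.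

Now the energy of the whole step, taken between the two sides of the reaction as drawn. The optimised structures arrive at a reaction energy that comes to -29.4 kcal/mol in electronic energy between the separate, relaxed molecules of the two sides at B3LYP-D3(BJ)/def2-SVP in the gas phase. The first single point yields a reaction energy that comes to -28.9 kcal/mol in electronic energy between the separate, relaxed molecules of the two sides at B3LYP-D3(BJ)/6-31G(d)//B3LYP-D3(BJ)/def2-SVP in the gas phase. The second brings a reaction energy that comes to -20.0 kcal/mol in electronic energy between the separate, relaxed molecules of the two sides at B3LYP-D3(BJ)/def2-TZVP//B3LYP-D3(BJ)/def2-SVP in the gas phase. The third brings a reaction energy that comes to -29.5 kcal/mol in electronic energy between the separate, relaxed molecules of the two sides at PBE0-D3(BJ)/def2-TZVP//B3LYP-D3(BJ)/def2-SVP in the gas phase.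

What remains is the distance of each single-point barrier from the barrier at the geometry's own level, taken in the same order of levels. Going from B3LYP-D3(BJ)/def2-SVP to B3LYP-D3(BJ)/6-31G(d)//B3LYP-D3(BJ)/def2-SVP, in electronic energy in the gas phase, moves the barrier, counted from the separated molecules, by 0.2 kcal/mol: the two values count as about the same. For the second single point, going from B3LYP-D3(BJ)/def2-SVP to B3LYP-D3(BJ)/def2-TZVP//B3LYP-D3(BJ)/def2-SVP, in electronic energy in the gas phase, raises the barrier, counted from the separated molecules, by 5.8 kcal/mol. For the third, going from B3LYP-D3(BJ)/def2-SVP to PBE0-D3(BJ)/def2-TZVP//B3LYP-D3(BJ)/def2-SVP, in electronic energy in the gas phase, raises the barrier, counted from the separated molecules, by 3.0 kcal/mol.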